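Question: for the rearrangement `CC(O)(O)[C:3]1([OH:1])[O:9][CH:7]1O>>CC(O)(O)[C:3](=[O:9])[CH:7](O)[OH:1]`, how high is the barrier at the level of the geometries, and how far does that number move when other levels are applied to the same stationary points?

Answer. Start with the bonds. C7-O1 forms, C7-O9 breaks and C3-O1 breaks, while C3-O9 rises to a double bond. The reactant `CC(O)(O)[C:3]1([OH:1])[O:9][CH:7]1O` carries a three-membered ring made of C3, O9 and C7. C3 bears the hydroxyl oxygen O1 and the side chain with the two further hydroxyl groups; C7 bears one hydrogen and one hydroxyl group. In the product `CC(O)(O)[C:3](=[O:9])[CH:7](O)[OH:1]` the small ring is gone. O9 is now the carbonyl oxygen on C3, and O1, still bonded to its hydrogen, is attached to C7, so C7 ends with two hydroxyl groups. The hydroxyl group thus passes from one ring carbon to its neighbour while the ring oxygen lets go of that neighbour. At the saddle point the reacting atoms C3, O1, C7 and O9 form a ring of four atoms.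

Three things are open. How high is the climb to this saddle point? What is the reaction energy between the two minima? How far does the barrier move at each other level?

A convention is needed for the energies: the level is B3LYP-D3(BJ)/def2-SVP in the gas phase and the energies are given in electronic energy, unless something else is named; a barrier is counted from the minimum at the reactant end of the path. Every other level is a single point on the saddle point and the two minima found in this way. For the step at the level of the geometries the calculation gives a 27.2 kcal/mol barrier in electronic energy above the minimum at the reactant end of the path at B3LYP-D3(BJ)/def2-SVP in the gas phase. Between the two ends it gives a reaction energy of -17.0 kcal/mol in electronic energy between the minima at the two ends of the path at B3LYP-D3(BJ)/def2-SVP in the gas phase.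

Now the other levels in turn, beginning with the one that keeps the basis set. There the calculation gives a 28.3 kcal/mol barrier in electronic energy above the minimum at the reactant end of the path at B3LYP/def2-SVP//B3LYP-D3(BJ)/def2-SVP in the gas phase, and going from B3LYP-D3(BJ)/def2-SVP to B3LYP/def2-SVP//B3LYP-D3(BJ)/def2-SVP, in electronic energy in the gas phase, raises the barrier, counted from the minimum at the reactant end of the path, by 1.1 kcal/mol. The companion value is a reaction energy of -16.2 kcal/mol in electronic energy between the minima at the two ends of the path at B3LYP/def2-SVP//B3LYP-D3(BJ)/def2-SVP in the gas phase.

Next come the two levels with the other basis set. One of them yields a 34.2 kcal/mol barrier in electronic energy above the minimum at the reactant end of the path at M06-2X/def2-TZVP//B3LYP-D3(BJ)/def2-SVP in the gas phase, and going from B3LYP-D3(BJ)/def2-SVP to M06-2X/def2-TZVP//B3LYP-D3(BJ)/def2-SVP, in electronic energy in the gas phase, raises the barrier, counted from the minimum at the reactant end of the path, by 7.0 kcal/mol. Between the minima it yields a reaction energy of -13.9 kcal/mol in electronic energy between the minima at the two ends of the path at M06-2X/def2-TZVP//B3LYP-D3(BJ)/def2-SVP in the gas phase.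

The remaining level yields a 29.9 kcal/mol barrier in electronic energy above the minimum at the reactant end of the path at ωB97M-V/def2-TZVP//B3LYP-D3(BJ)/def2-SVP in the gas phase. Between the minima the calculation gives a reaction energy of -15.4 kcal/mol in electronic energy between the minima at the two ends of the path at ωB97M-V/def2-TZVP//B3LYP-D3(BJ)/def2-SVP in the gas phase. As for the shift, going from B3LYP-D3(BJ)/def2-SVP to ωB97M-V/def2-TZVP//B3LYP-D3(BJ)/def2-SVP, in electronic energy in the gas phase, raises the barrier, counted from the minimum at the reactant end of the path, by 2.7 kcal/mol.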